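`c1ccc([C:6]#[N+:8][CH2-:2])cc1.N#CC[N:5]=[CH2:3]`

C6-C3 and C2-N5 are the two bonds that have to be made in `c1ccc([C:6]#[N+:8][CH2-:2])cc1.N#CC[N:5]=[CH2:3]>>N#CC[N:5]1[CH2:2][N:8]=[C:6](c2ccccc2)[CH2:3]1`. The step drawn here, read from left to right, is a 1,3-dipolar cycloaddition of a nitrile ylide to an imine.

What has to be broken for them? The imine carries a double bond between C3 and N5, and C3-N5 drops to a single bond. The ylide carries a triple bond between C6 and N8, and the product has a double bond between those two atoms. Neither atom pair comes apart, and the drawing shows no bond broken outright.

What are the two molecules on the left? The ylide is a chain of three heavy atoms: C6 bears a phenyl ring, N8 carries the formal positive charge, and C2 is a methylene end with the formal negative charge. The imine has a methylene end at C3, and its N5 bears a cyanomethyl group.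

What stands on the right? The product is one neutral molecule with a ring of five atoms: N5, C2, N8, C6 and C3. N5 is now bonded to three carbons, namely C2, C3 and the cyanomethyl carbon. C6 is bonded to C3, to N8 and to the phenyl ring. Both formal charges are gone.

Electronic energies in the gas phase are used throughout; each reaction energy is taken between the separate, relaxed molecules of the two sides; one set of geometries, optimised at B3LYP-D3(BJ)/def2-SVP, serves both levels.

The reaction energy of this step is -68.2 kcal/mol at M06-2X/def2-TZVP, -70.9 kcal/mol at ωB97M-V/def2-TZVP; the shift is -2.7 kcal/mol.

Within the class, over 45 counted steps, the median shift is -2.6 kcal/mol and eight of ten fall between -3.1 kcal/mol and -2.2 kcal/mol; among those counted, this step lies inside that span.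

On a further step of the class, its reaction energy at M06-2X/def2-TZVP less 2.6 kcal/mol stands for the one at ωB97M-V/def2-TZVP, with a margin of 0.5 kcal/mol (how far the span above reaches from its median); that margin is on the change of level alone.

This step by the rule: -68.2 kcal/mol less 2.6 kcal/mol comes to -70.8 kcal/mol, where ωB97M-V/def2-TZVP gives -70.9 kcal/mol; the difference, 0.1 kcal/mol, is inside the margin.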